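The forecaster saw the two drawn structures, the bonds that change, the method and the medium, but no energy, no distance and no bond order. The reactant `N/[N:1]=[C:8](\O)C[NH:5][CH3:9]` carries the methyl carbon C9 on the amine nitrogen N5, and one methylene group links N5 to the carbon C8. C8 bears a hydroxyl group and is drawn with a double bond to N1, which in turn bears an amino group. In the product `N[N:1]([C@@:8]1(O)C[NH:5]1)[CH3:9]` the methyl group stands on N1, and N5 is bonded to C8, so a three-membered ring of C8, the methylene carbon and N5 has closed. Read from the structures, N5-C8 forms, C9-N1 forms, C9-N5 breaks, and C8-N1 drops to a single bond.

The forecaster pictured the methyl carbon as shared between the two nitrogens, much as in a substitution at carbon. It reasoned that the small ring of reacting atoms would force a bent approach of N1 to the rear of the departing bond. Both methyl-nitrogen contacts should therefore be stretched, and the forecaster expected the breaking one to be the longer of the two. The forecaster thought that such a distorted transfer would be costly, and it expected no help from the hydroxyl and amino groups. The barrier was accordingly expected to be very high. The forecaster judged that the product would lie above the reactant, so the saddle point should come late on the path.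

The geometry of the optimised saddle point comes first, where the reacting atoms N5, C8, N1 and C9 form a ring of four atoms. The methyl carbon stands between its two nitrogen partners, and the optimised structure has a C9-N1 distance of 1.92 Å at the transition state. On this distance, the forecast of 2.00 Å for C9-N1 came out 0.08 Å too long, which counts as a hit. The bond that the methyl group leaves started from a C9-N5 distance of 1.45 Å at the reactant end of the path. The saddle point shows a C9-N5 distance of 2.26 Å at the transition state. The forecast of 2.20 Å for C9-N5 came out 0.06 Å too short, which counts as a hit. The third contact is the one that closes the small ring, and the calculation finds an N5-C8 distance of 2.43 Å, set against an N5-C8 distance of 1.47 Å at the product end of the path. The saddle point has a single imaginary frequency of 506i cm-1. Within that mode, C9-N1 makes up 71% of the stretching of the three forming and breaking bonds in the imaginary mode, and C9-N5 makes up 29% of the stretching of the three forming and breaking bonds in the imaginary mode.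

The energy is the next question, and a convention is needed for it: barriers are counted from the minimum at the reactant end of the path; unless something else is named they are given in electronic energy, in the gas phase, at ωB97M-V/def2-TZVP//B3LYP-D3(BJ)/def2-SVP. With other functionals the climb comes out as a 92.1 kcal/mol barrier in electronic energy above the minimum at the reactant end of the path at B3LYP-D3(BJ)/def2-SVP in the gas phase and as a 96.7 kcal/mol barrier in electronic energy above the minimum at the reactant end of the path at M06-2X/def2-TZVP//B3LYP-D3(BJ)/def2-SVP in the gas phase. The reference method yields a 95.6 kcal/mol barrier in electronic energy above the minimum at the reactant end of the path at ωB97M-V/def2-TZVP//B3LYP-D3(BJ)/def2-SVP in the gas phase. For this quantity, the blind forecast of 70.0 kcal/mol for the barrier in electronic energy above the minimum at the reactant end of the path at ωB97M-V/def2-TZVP//B3LYP-D3(BJ)/def2-SVP in the gas phase came out 25.6 kcal/mol too low. The two minima are separated by a 23.4 kcal/mol reaction energy in electronic energy between the minima at the two ends of the path at ωB97M-V/def2-TZVP//B3LYP-D3(BJ)/def2-SVP in the gas phase.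

What remains is how far each bond has come at the saddle point. For this purpose, bond orders are Wiberg bond orders in the IAO basis and charges are IAO charges, at B3LYP-D3(BJ)/def2-SVP. For the methyl transfer, C9-N1 stands at 48% of its change in bond order at the transition state, and C9-N5 stands at 57% of its change in bond order. For the ring closure, N5-C8 stands at 4% of its change in bond order. Over the whole set, on average the three forming and breaking bonds stand at 36% of their change in bond order. As to the place of the saddle point on the path, the blind forecast that the transition state would be late does not hold: the saddle point is early.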